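We start with what stands on the ring in `O=[c:7]1[o:3][c:2](C2CCCC2)[n:6][s:8]1`. A cyclopentyl group sits on C2, and an exocyclic oxygen sits on C7. The ring has five members, and C2 and C7 are its two carbons. Written out in full, the step on our board is `O=[c:7]1[o:3][c:2](C2CCCC2)[n:6][s:8]1>>O=[C:7]=[O:3].C1CCC([C:2]#[N+:6][S-:8])C1`.

As drawn, from left to right, this step is a loss of carbon dioxide from a 1,3,4-oxathiazol-2-one to a nitrile sulfide.

Two bonds break, C2-O3 and S8-C7. C7 and O3 leave in `O=C=O`, and the cyclopentyl group stays on C2 in `[S-][N+]#CC1CCCC1`.

Now let us take up what the structures alone suggested to a forecaster. The forecaster reasoned that carbon dioxide paid back a great deal of bonding energy. The forecaster reasoned that the nitrile sulfide was a high-energy species. The forecaster concluded that the lost ring bonds would be only partly repaid and that the step would be uphill in electronic energy. The forecaster pictured both breaking bonds stretching with the weaker sulfur-carbon bond in the lead. That stretching should set the height of the barrier.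

We need a convention for the energies: what follows is electronic energy at ωB97M-V/def2-TZVP on geometries from B3LYP-D3(BJ)/def2-SVP in the gas phase wherever nothing else is named, with each barrier counted from the reactant at its lowest located minimum. The saddle point then stands in the calculation at a barrier in electronic energy above the reactant at its lowest located minimum at ωB97M-V/def2-TZVP//B3LYP-D3(BJ)/def2-SVP in the gas phase that comes to 38.7 kcal/mol. The blind forecast of 32.0 kcal/mol for the barrier in electronic energy above the reactant at its lowest located minimum at ωB97M-V/def2-TZVP//B3LYP-D3(BJ)/def2-SVP in the gas phase was 6.7 kcal/mol too low.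

Let us walk from this bare electronic energy through the other kinds of energy. With zero-point energy we have a barrier in electronic energy with zero-point energy above the reactant at its lowest located minimum at ωB97M-V/def2-TZVP//B3LYP-D3(BJ)/def2-SVP in the gas phase that comes to 36.6 kcal/mol. The enthalpy of activation is the enthalpy difference between the saddle point and the reactant, with vibrational and thermal terms counted on top of the electronic energy. The calculation places there a barrier in enthalpy above the reactant at its lowest located minimum at ωB97M-V/def2-TZVP//B3LYP-D3(BJ)/def2-SVP in the gas phase that comes to 37.2 kcal/mol. Free energy brings a barrier in free energy (harmonic, 1 atm) above the reactant at its lowest located minimum at ωB97M-V/def2-TZVP//B3LYP-D3(BJ)/def2-SVP in the gas phase that comes to 35.5 kcal/mol. The Grimme treatment of the low modes brings a barrier in free energy (low modes after Grimme, 1 atm) above the reactant at its lowest located minimum at ωB97M-V/def2-TZVP//B3LYP-D3(BJ)/def2-SVP in the gas phase that comes to 35.7 kcal/mol. The change of standard state brings a barrier in free energy (harmonic, 1 M) above the reactant at its lowest located minimum at ωB97M-V/def2-TZVP//B3LYP-D3(BJ)/def2-SVP in the gas phase that comes to 35.5 kcal/mol, and with the Grimme treatment a barrier in free energy (low modes after Grimme, 1 M) above the reactant at its lowest located minimum at ωB97M-V/def2-TZVP//B3LYP-D3(BJ)/def2-SVP in the gas phase that comes to 35.7 kcal/mol.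

Next we keep the geometries and change the method. The barrier in electronic energy above the reactant at its lowest located minimum in the gas phase, always with the saddle point and the minima on both sides as optimised at B3LYP-D3(BJ)/def2-SVP, comes to 32.6 kcal/mol at B3LYP-D3(BJ)/def2-SVP, 32.7 kcal/mol at B3LYP/6-31G(d), 35.5 kcal/mol at M06-2X/6-311+G(d,p), 38.4 kcal/mol at PBE0-D3(BJ)/def2-SVP and 38.7 kcal/mol at ωB97M-V/def2-TZVP. Set against the level of the geometries, going from B3LYP-D3(BJ)/def2-SVP to B3LYP/6-31G(d)//B3LYP-D3(BJ)/def2-SVP, in electronic energy in the gas phase, moves the barrier, counted from the reactant at its lowest located minimum, by 0.1 kcal/mol, which counts as about the same. Likewise, going from B3LYP-D3(BJ)/def2-SVP to M06-2X/6-311+G(d,p)//B3LYP-D3(BJ)/def2-SVP, in electronic energy in the gas phase, raises the barrier, counted from the reactant at its lowest located minimum, by 2.9 kcal/mol. In the same way, going from B3LYP-D3(BJ)/def2-SVP to PBE0-D3(BJ)/def2-SVP//B3LYP-D3(BJ)/def2-SVP, in electronic energy in the gas phase, raises the barrier, counted from the reactant at its lowest located minimum, by 5.8 kcal/mol.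

Four comparisons remain, and we take them one at a time. Going from the gas phase to a conductor-like polarizable continuum model of toluene at B3LYP-D3(BJ)/def2-SVP, in electronic energy, lowers the barrier, counted from the reactant at its lowest located minimum, by 1.3 kcal/mol. Next, going from the gas phase to the SMD (solvation model based on density) continuum model of toluene at B3LYP-D3(BJ)/def2-SVP, in electronic energy, lowers the barrier, counted from the reactant at its lowest located minimum, by 1.7 kcal/mol. For the second solvent, going from the gas phase to a conductor-like polarizable continuum model of acetonitrile at B3LYP-D3(BJ)/def2-SVP, in electronic energy, lowers the barrier, counted from the reactant at its lowest located minimum, by 2.5 kcal/mol. Finally, going from the gas phase to the SMD (solvation model based on density) continuum model of acetonitrile at B3LYP-D3(BJ)/def2-SVP, in electronic energy, lowers the barrier, counted from the reactant at its lowest located minimum, by 2.9 kcal/mol.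

That leaves the place where the step leads. The geometry level shows a 9.1 kcal/mol reaction energy in electronic energy between the minima at the two ends of the path at B3LYP-D3(BJ)/def2-SVP in the gas phase. The path ends on a 16.8 kcal/mol reaction energy in electronic energy between the minima at the two ends of the path at ωB97M-V/def2-TZVP//B3LYP-D3(BJ)/def2-SVP in the gas phase. We also note a 21.7 kcal/mol reaction energy in electronic energy between the separate, relaxed molecules of the two sides at ωB97M-V/def2-TZVP//B3LYP-D3(BJ)/def2-SVP in the gas phase. The blind forecast of 8.0 kcal/mol for the reaction energy in electronic energy between the separate, relaxed molecules of the two sides at ωB97M-V/def2-TZVP//B3LYP-D3(BJ)/def2-SVP in the gas phase was 13.7 kcal/mol too low.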